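A: Start with the reactant, `[H]/N=[C-:9]/[N+:7](=[N:8]/C)[CH3:5]`. C9 carries a formal negative charge and sits between an imine nitrogen, which bears a hydrogen, and N7. N7 carries the formal positive charge, the methyl group C5, and a double bond to N8. N8 has a methyl group of its own.

B: And the product?

A: It is `[H]/N=[C:9](/[N:7]=[N:8]/C)[CH3:5]`. The methyl carbon C5 has left N7 and now sits on C9. C5-N7 breaks and C5-C9 forms. Both formal charges are gone.

B: C9 and N7 are direct neighbours, so the methyl group moves over one bond. What ring do the reacting atoms make at the saddle point?

A: A ring of three atoms: C5, N7 and C9.

B: Where do the structures come from?

A: The saddle point and the minima on both sides of it were optimised at B3LYP-D3(BJ)/def2-SVP in the gas phase. The other levels are single points on those structures. For the convention, energies are given in electronic energy at B3LYP-D3(BJ)/def2-SVP in the gas phase, unless something else is named, and a barrier is counted from the minimum at the reactant end of the path.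

B: Then my questions are these. How much does the barrier move when the dispersion term is left out? How much does it move at the other functional with its own basis set? And how high is the barrier at each level?

A: The shifts come before the barriers themselves. On the dispersion term, at B3LYP-D3(BJ)/def2-SVP, in electronic energy, the D3(BJ) dispersion term moves the barrier, counted from the minimum at the reactant end of the path, by 0.2 kcal/mol, which counts as about the same.

B: And the change to the third level?

A: The calculation shows that going from B3LYP-D3(BJ)/def2-SVP to M06-2X/def2-TZVP//B3LYP-D3(BJ)/def2-SVP, in electronic energy in the gas phase, raises the barrier, counted from the minimum at the reactant end of the path, by 1.9 kcal/mol.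

B: Now the barriers for the methyl shift, in that order of levels.

A: The calculation gives a 29.7 kcal/mol barrier in electronic energy above the minimum at the reactant end of the path at B3LYP-D3(BJ)/def2-SVP in the gas phase.

B: The same step with the dispersion term taken away?

A: There the calculation gives a 29.6 kcal/mol barrier in electronic energy above the minimum at the reactant end of the path at B3LYP/def2-SVP//B3LYP-D3(BJ)/def2-SVP in the gas phase.

B: And at the remaining level?

A: There it gives a 31.7 kcal/mol barrier in electronic energy above the minimum at the reactant end of the path at M06-2X/def2-TZVP//B3LYP-D3(BJ)/def2-SVP in the gas phase.

B: The reaction energies, then, level by level as before.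

A: At the level of the geometry the calculation gives a reaction energy of -48.4 kcal/mol in electronic energy between the minima at the two ends of the path at B3LYP-D3(BJ)/def2-SVP in the gas phase.

B: Next?

A: Next comes a reaction energy of -48.8 kcal/mol in electronic energy between the minima at the two ends of the path at B3LYP/def2-SVP//B3LYP-D3(BJ)/def2-SVP in the gas phase.

B: And the third?

A: For that one the calculation gives a reaction energy of -54.4 kcal/mol in electronic energy between the minima at the two ends of the path at M06-2X/def2-TZVP//B3LYP-D3(BJ)/def2-SVP in the gas phase.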